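How high is the barrier in this step, and how does a forecast made from the drawing alone compare with the calculation?

Good question, so let us take it slowly. Start with what the forecaster had in front of it: the two structures, the bonds that change, the level and the medium. It had no number of the calculation. Here is the step as drawn: `C/[N:5]=[CH:1]/[O:6][c:3]1ccc(-c2ccc(F)cc2)cn1>>C[N:5]([CH:1]=[O:6])[c:3]1ccc(-c2ccc(F)cc2)cn1`. The step drawn here, read from left to right, is a Chapman rearrangement.

Read the left side atom by atom. C3 belongs to the six-membered pyridine ring and is bonded to the ring nitrogen and to O6. O6 is joined to C1, and C1 is joined by a double bond to N5, which carries the methyl group. A fluorophenyl group stands elsewhere on the same pyridine ring. On the right side, N5 carries the methyl group, C1 and C3, and C1 is joined to O6 by a double bond. Reading the two sides against each other, C3-N5 forms and C3-O6 breaks in the same step, O6-C1 rises to a double bond and C1-N5 drops to a single bond.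

Now follow the forecaster. The forecaster pictured N5 attacking C3 as the ring came away from O6. It reasoned that charge arriving at C3 should spread onto the neighbouring ring nitrogen. It expected this help to lower the barrier. The fluorophenyl group was thought to change little. It expected the tight arrangement of N5, C1, O6 and C3 to push the barrier back up, along with the disturbed ring at C3. The forecaster concluded with one figure for the barrier from that balance. The forecaster reasoned that both partial bonds at C3 should be long at the transition state. It expected C3-O6 to be a little shorter than C3-N5. It concluded that the balance of making and breaking at one carbon should make the transition state central.

Now we can open the calculation, and one convention comes with it: unless the sentence names something else, read every energy as electronic energy at ωB97M-V/def2-TZVP on geometries from B3LYP-D3(BJ)/def2-SVP in the gas phase and every barrier as measured from the minimum at the reactant end of the path. With that settled, here is the height of the step: one set of structures, the saddle point and the minima on both sides as optimised at B3LYP-D3(BJ)/def2-SVP, gives a barrier in electronic energy above the minimum at the reactant end of the path in the gas phase of 38.6 kcal/mol at B3LYP-D3(BJ)/def2-SVP, 39.3 kcal/mol at B3LYP-D3(BJ)/6-31G(d), 42.4 kcal/mol at M06-2X/6-311+G(d,p), 42.8 kcal/mol at M06-2X/def2-TZVP and 40.2 kcal/mol at ωB97M-V/def2-TZVP. The blind forecast of 33.0 kcal/mol for the barrier in electronic energy above the minimum at the reactant end of the path at ωB97M-V/def2-TZVP//B3LYP-D3(BJ)/def2-SVP in the gas phase lies 7.2 kcal/mol under the calculated value. For the step as a whole, the calculation reports a reaction energy that comes to -21.0 kcal/mol in electronic energy between the minima at the two ends of the path at ωB97M-V/def2-TZVP//B3LYP-D3(BJ)/def2-SVP in the gas phase.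

Next, look at the geometry, beginning on the oxygen side. The optimised structure has C3-O6 measuring 1.38 Å at the reactant end of the path. Moving along the path, the calculation has C3-O6 measuring 1.71 Å at the transition state, and the forecast of 1.88 Å for C3-O6 is 0.17 Å longer than the calculated value. On the nitrogen side, the optimised geometry has C3-N5 measuring 1.84 Å. The forecast of 1.95 Å for C3-N5 is 0.11 Å longer than the calculated value and counts as a hit. The structure on the right then has C3-N5 measuring 1.41 Å at the product end of the path.

Lengths are one way to describe a bond, and bond orders and charges are another: the bond orders are of Wiberg's kind, in the IAO basis and the charges are IAO charges, at B3LYP-D3(BJ)/def2-SVP. For the two bonds drawn as changing, the calculation has C3-N5 with a bond order of 0.49 at the transition state and C3-O6 with a bond order of 0.55. Beside them stand O6-C1 with a bond order of 1.31 and C1-N5 with a bond order of 1.60. At the nitrogen, the charges are N5 with a charge of -0.31 e at the reactant end of the path and N5 with a charge of -0.22 e at the transition state. At the oxygen, they are O6 with a charge of -0.32 e at the reactant end of the path and O6 with a charge of -0.38 e at the transition state.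

Last comes the progress of the bonds along the path. C3-N5 has covered 46% of the way to its product bond order. C3-O6 has covered 43% of the way to its product bond order. The two forming and breaking bonds have made 44% of their change in bond order on average. Along the path C3-N5 and C3-O6 change together. The path runs in one stage. As for the look of the transition state, the blind forecast that the transition state would be central holds: the transition state is central.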